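Looking at `N#Cc1cccc([CH2:4][OH:7])c1.COC[CH:6]=[O:2]>>N#Cc1cccc([CH:4]=[O:7])c1.COC[CH2:6][OH:2]`, the forecaster thought of a single concerted motion of both hydrogens. The step drawn here, read from left to right, is an uncatalysed transfer of two hydrogens from an alcohol to a carbonyl group. Partner A is `N#Cc1cccc([CH2:4][OH:7])c1`, which bears H4, C4, O7 and H7, and partner B is `COC[CH:6]=[O:2]`, which bears O2 and C6.

I read the drawing before anything else. C4 stands on the benzene ring, and the cyano group stands on the same ring, meta to it. C4 carries H4 and O7. O7 carries H7. C6 is double bonded to O2 and carries the methoxymethyl group. I list the changes next. H4-C6 and H7-O2 form. H4-C4 and O7-H7 break. C4-O7 rises to a double bond. C6-O2 drops to a single bond. That is all the drawing gives me, so I go through the forecast next.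

The forecaster reasoned that C4 would hand H4 as a hydride to C6. It reasoned that H7 would move as a proton from O7 to O2. The forecaster judged that a hydride would have to bridge two carbons that could not approach closely. It reasoned that the electrons would have to reorganise over all the reacting centres at once. The forecaster concluded that these two demands would set the barrier. The forecaster expected the step to be favourable, since the new carbonyl group at C4 would be conjugated with the ring. It reasoned that this pull would draw the transition state toward a central geometry. It pictured both hydrogens near the midpoint of their flights. The forecaster reasoned that the hydride transfer would be stretched further, because bonds from carbon to hydrogen would be longer than those from oxygen to hydrogen. It guessed one length for the breaking H4-C4 and another for the forming H7-O2.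

Now I turn to the calculation, and I take the height first. Energies are given in electronic energy at ωB97M-V/def2-TZVP//B3LYP-D3(BJ)/def2-SVP in the gas phase and a barrier is counted from the complex of the two partners, unless something else is named. The calculation gives the step a 33.2 kcal/mol barrier at ωB97M-V/def2-TZVP//B3LYP-D3(BJ)/def2-SVP in the gas phase, in electronic energy, above the complex of the two partners. The blind forecast of 38.0 kcal/mol for the barrier in electronic energy above the complex of the two partners at ωB97M-V/def2-TZVP//B3LYP-D3(BJ)/def2-SVP in the gas phase came out 4.8 kcal/mol too high.

I want to know what that climb is made of, so I split the saddle point into its two partners. The electronic distortion energy of partner B at B3LYP-D3(BJ)/def2-SVP in the gas phase, 14.1 kcal/mol, is smaller than that of partner A, 44.9 kcal/mol. Against these two costs stands an electronic interaction energy of -46.4 kcal/mol between the two distorted partners at the transition state at B3LYP-D3(BJ)/def2-SVP in the gas phase.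

Next I settle the form of the path. The path runs in one stage. The saddle point has a single imaginary frequency of 1491i cm-1. I look at which bonds carry that motion. H7-O2 makes up 31% of the stretching of the four forming and breaking bonds in the imaginary mode, and O7-H7 makes up 30% of the stretching of the four forming and breaking bonds in the imaginary mode. The carbon side has its own share. H4-C4 makes up 20% of the stretching of the four forming and breaking bonds in the imaginary mode, and H4-C6 makes up 19% of the stretching of the four forming and breaking bonds in the imaginary mode.

Now the lengths, one bond at a time. Partner A brings H4-C4 at 1.11 Å at the reactant end of the path. The optimised structure then has H4-C4 at 1.35 Å at the transition state. The forecast of 1.38 Å for H4-C4 came out 0.03 Å too long, which counts as a hit.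

I go to the other hydrogen. It ends on O2, with H7-O2 at 0.97 Å at the product end of the path. The calculation has H7-O2 at 1.21 Å at the transition state. The forecast of 1.25 Å for H7-O2 came out 0.04 Å too long, which counts as a hit.

Two bonds of the four remain, and I note them as well. The computed structure shows H4-C6 at 1.34 Å and O7-H7 at 1.18 Å.

Charge comes next, and I need its definition, which also covers the bond orders. Bond orders are Wiberg bond orders in the IAO basis and charges are IAO charges, at B3LYP-D3(BJ)/def2-SVP. Partner A has given up 0.21 e of charge at the transition state, and partner B has taken up 0.21 e of charge at the transition state. I check the two carbons that exchange H4. C4 goes from a charge of -0.03 e on C4 at the reactant end of the path to a charge of 0.13 e on C4 at the transition state. C6 goes from a charge of 0.29 e on C6 at the reactant end of the path to a charge of 0.14 e on C6 at the transition state.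

I move on to the bond orders. The bond order of H4-C4 at the transition state, 0.46, and that of O7-H7, 0.45, are about the same. The bond order of H4-C6 at the transition state, 0.46, and that of H7-O2, 0.42, are about the same. The two carbon-oxygen bonds show a bond order of 1.29 for C4-O7 at the transition state and a bond order of 1.32 for C6-O2.

One question is left: how far has each bond come? H4-C4 has covered 51% of the way to its product bond order, and H4-C6 has covered 49% of the way to its product bond order. H7-O2 has covered 47% of the way to its product bond order, and O7-H7 has covered 46% of the way to its product bond order. On average the four forming and breaking bonds stand at 48% of their change in bond order. The blind forecast that the transition state would be central holds: this is a central transition state.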